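Looking at `COc1ccc([C:1]2=[CH:3][C@H:5](C)[O:4][C:8](=O)[CH2:7]2)cc1` as a synthetic chemist does, I start with what hangs on the ring. C1 carries an aryl ring with a methoxy group para to the point of attachment. C3, next door, carries one hydrogen. C5 carries a methyl group and one hydrogen, and it is the ring's stereocentre. O4 carries nothing further. C8 is a carbonyl carbon with its outer oxygen, and C7 is a plain methylene with two hydrogens, sitting between the carbonyl carbon and the aryl-bearing C1. The reaction as drawn is `COc1ccc([C:1]2=[CH:3][C@H:5](C)[O:4][C:8](=O)[CH2:7]2)cc1>>COc1ccc([C:1](/[CH:3]=[CH:5]\C)=[CH2:7])cc1.O=[C:8]=[O:4]`. As drawn, from left to right, this step is a retro-hetero-Diels-Alder loss of carbon dioxide from a 3,6-dihydro-2-pyranone to a diene.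

Now walk round the six-membered ring of the starting material: C1, C3, C5, O4, C8, C7, and back to C1. It holds one ring double bond, between C1 and C3, and one ester link, through O4 and C8. Two bonds break in this step, C7-C8 and C5-O4, and the drawing shows no bond forming between atoms that were apart. Those two cuts lift C8 out of the ring with both of its oxygens, and that piece of the molecule leaves as `O=[C:8]=[O:4]`. O4 starts out singly bonded to two carbons and ends on C8 alone, and O4-C8 rises to a double bond.

The four carbons left behind, C7, C1, C3 and C5, open out into a chain, the diene `[CH2:7]=[C:1](/[CH:3]=[CH:5]\C)c1ccc(OC)cc1`. C7-C1 rises to a double bond, which turns C7 into a methylene end. C3-C5 rises to a double bond as well, and C1-C3 drops to a single bond. The one double bond of the ring has therefore given way to two, one on each side of C1-C3. No hydrogen changes its carbon. The aryl ring stays on C1, an inner carbon of the diene, and the methyl group stays on C5, at the other end of the chain. C5 stops being a stereocentre, and as drawn the C3-C5 double bond of the diene has C1 and the methyl group on the same side.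

At B3LYP-D3(BJ)/def2-SVP in the gas phase: electronic energies, counted from the minimum at the reactant end of the path; a bond's progress is the share made of its change in Wiberg bond order between the path's two ends. 40.9 kcal/mol up to the saddle point, +1.3 kcal/mol from end to end of the path. The saddle point has C7-C8 at 1.73 Å (bond order 0.67) and C5-O4 at 2.30 Å (bond order 0.21). The 409 steps of its class, computed alike, have a median of 53% for how far the two breaking bonds have come at the saddle point, and eight of ten lie between 50% and 56%; here it is 54% on the mean: this step lies inside that span. Up to a reaction energy of -0.4 kcal/mol, their median, these steps make up the half with the lower reaction energies, with saddle points at a median of 53%; the other half at 54%: within a point of each other: in this class the two halves do not part; this step is of the half with the higher reaction energies. Three classes computed alike, in the order of their median reaction energies, each with that median and with the median of how far the bonds have come at its saddle points: 196 steps of the kind a retro-Diels-Alder loss of dinitrogen from the bicyclic adduct of an azine and an alkene: -35.2 kcal/mol, 39%; 90 steps of the kind a [3,3]-sigmatropic rearrangement of an allylic imidate to an amide (the Overman type): -19.1 kcal/mol, 45%; this step's own class, 409 steps: -0.4 kcal/mol, 53%. Of every 100 steps of this step's class 0 have the bond in C7-C8's place further along at the saddle point, 100 the one in C5-O4's place, and in 0 the two are level or no call can be made; in this step C5-O4 is the further along. A next step of this step's class has 3 points to allow for around the class's median: eight of ten or more of its steps keep within that.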